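`C[C:8](C)=[C:5]=O.O=[C:6]=[O:7]`

Two methyl groups sit on C8 and a doubly bonded oxygen on C5, while C6 carries a second oxygen beside O7: `C[C:8](C)=[C:5]=O.O=[C:6]=[O:7]>>C[C:8]1(C)[C:6](=O)[O:7][C:5]1=O`.

The steps classed with this one are steps that start from two molecules, taken from a public data set and computed anew; they share one pattern of bonds with it: a carbon-carbon bond forms, a carbon-oxygen bond forms, a carbon-carbon double bond becomes a single bond and a carbon-oxygen double bond becomes a single bond.

Membership goes by the changing bonds and by which of them share an atom, not by what else the molecules bear; the largest member has 10 non-hydrogen atoms.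

What are the two molecules? One is dimethylketene, a chain of C8, C5 and an oxygen joined by two double bonds in a row. C8 bears its two methyl groups and no hydrogen, and C5 bears only that oxygen. The other is carbon dioxide, with C6 at the centre, doubly bonded to O7 and to a second oxygen.

Which bonds change? C8-C6 forms and C5-O7 forms, and these two new bonds join the molecules. C8-C5 drops to a single bond, and C6-O7 drops to a single bond. At the saddle point the reacting atoms C8, C5, O7 and C6 form a ring of four atoms.

What is new in the product `C[C:8]1(C)[C:6](=O)[O:7][C:5]1=O`? It has a four-membered ring of C8, C6, O7 and C5. C8 is now a saturated carbon bearing both methyl groups, and O7 links the two carbonyl carbons C5 and C6.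

Counted from the separated molecules: electronic energies, gas phase, geometries from B3LYP-D3(BJ)/def2-SVP throughout.

This step's barrier is 31.3 kcal/mol at B3LYP/def2-SVP and 26.5 kcal/mol at B3LYP-D3(BJ)/def2-SVP: it moves by -4.8 kcal/mol.

That move has a median of -5.7 kcal/mol in its class (193 steps computed alike) and runs from -7.1 kcal/mol to -4.8 kcal/mol in eight of ten: this step lies at the upper edge of that span.

For a next step of this class computed alike, add the class's median to its barrier at B3LYP/def2-SVP and allow 1.4 kcal/mol either way for the barrier at B3LYP-D3(BJ)/def2-SVP: the sum lay that near in eight of ten or more of the steps counted.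

If nothing is added, this step's barrier at B3LYP/def2-SVP is 4.8 kcal/mol off the one at B3LYP-D3(BJ)/def2-SVP; the class's median added gives a sum of 25.6 kcal/mol, 0.9 kcal/mol away: within the allowance.

This step is itself among the 193 steps counted.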